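`[CH2:2]=[NH+:4][CH2-:9].C/[CH:3]=[CH:6]\CC#N`

I have to make two bonds, C2-C3 and C9-C6, and the reaction as drawn is `[CH2:2]=[NH+:4][CH2-:9].C/[CH:3]=[CH:6]\CC#N>>C[C@@H:3]1[CH2:2][NH:4][CH2:9][C@@H:6]1CC#N`. As drawn, from left to right, this step is a 1,3-dipolar cycloaddition of an azomethine ylide to an alkene.

I take the left partner. Its chain runs C2, N4, C9. C2 is a methylene carbon, double-bonded to N4. N4 carries one hydrogen and the positive charge. C9 is a second methylene carbon, bonded to N4, and it carries the negative charge. The partner as a whole has no net charge.

Now the right partner. C3 and C6 share the double bond. C3 carries a methyl group. C6 carries a methylene carbon, and that carbon carries the cyano group. This partner has no formal charge on any atom.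

I pair the ends of the chain with the ends of the double bond. C2 goes to C3. C9 goes to C6. The drawn product shows exactly that pairing. It holds a ring of five atoms: N4, C2, C3, C6 and C9. N4 is neutral there, with its hydrogen kept, and C9 is neutral too. C3 and C6 each keep one hydrogen, and each is a stereocentre in the drawing. C2-N4 drops to a single bond. C3-C6 drops to a single bond. No bond breaks outright as drawn.

In the calculation the transition state is exo, with the methyl group as reference, and the reacting atoms form a ring of five atoms there.

Now the conventions for every number on this path. Unless something else is named, an energy here is an electronic energy at B3LYP-D3(BJ)/def2-SVP in the gas phase and a barrier is counted from the complex of the two partners. The bond orders are of Wiberg's kind, in the IAO basis.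

I walk from the reactant end and watch two pairs of atoms: C2 with C3, C9 with C6. 26% into the stretch of the path in which the bonds change, the electronic energy at B3LYP-D3(BJ)/def2-SVP in the gas phase stands at 2.4 kcal/mol above the complex of the two partners; C2-C3 is 2.47 Å long (bond order 0.22), C9-C6 is 2.66 Å long (0.19).

Where does the transition state lie? The transition state is reached at 31% of the stretch of the path in which the bonds change. How high does it stand? The climb comes to a barrier of 2.6 kcal/mol in electronic energy above the complex of the two partners at B3LYP-D3(BJ)/def2-SVP in the gas phase. Beside it, the calculation gives a barrier of 3.9 kcal/mol in electronic energy above the complex of the two partners at ωB97M-V/def2-TZVP//B3LYP-D3(BJ)/def2-SVP in the gas phase.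

How far have the two forming bonds changed at that point? At the transition state the two forming bonds stand, on average, at 22% of their change in bond order; under 40% counts as early and over 60% as late, so it is early; the per cent of the stretch measures something else, the place on the way. Along the path the bonds change in one stage.

I take that and walk on. Again I watch C2 with C3 and C9 with C6. 98% into the stretch of the path in which the bonds change, the electronic energy at B3LYP-D3(BJ)/def2-SVP in the gas phase stands at 48.3 kcal/mol below the complex of the two partners; C2-C3 is 1.61 Å long (bond order 0.95), C9-C6 is 1.81 Å long (0.89). At 98% of that stretch the path is not yet at its end: the energy there lies 12.1 kcal/mol above the minimum at the product end of the path. The calculation gives a -60.4 kcal/mol reaction energy in electronic energy between the minima at the two ends of the path at B3LYP-D3(BJ)/def2-SVP in the gas phase. On the same geometries the more reliable ωB97M-V/def2-TZVP gives this step a reaction energy of -68.6 kcal/mol.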